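The forecaster thought of this bicyclic azo compound as a cage that should give up dinitrogen with a large driving force. The forecaster reasoned that a very stable diatomic would leave and a conjugated ring would stay behind.

For later me, the drawing first. The reactant `C[C@@H]1[C@@H](C(F)(F)F)[C@H:7]2[CH:8]=[N:3][C@:1]1(C)[N:5]=[N:2]2` is a six-membered ring with a two-nitrogen azo bridge across it. N5 and N2 make up that bridge, and they hang on C1 and C7. C1 carries a methyl group and is bonded to N3. C7 carries a hydrogen, is bonded to C8 and sits beside the carbon with the trifluoromethyl group. C8 and N3 share a double bond. In this step C1-N5 and N2-C7 break, N5-N2 rises to a triple bond, C1-N3 rises to a double bond, C7-C8 rises to a double bond and C8-N3 drops to a single bond. What comes out is `CC1=NC=C[C@H](C(F)(F)F)[C@H]1C` and `N#N`.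

The forecaster expected an early transition state from so strongly exergonic a step, with both breaking bonds still only moderately stretched. The two bonds were expected to stretch unequally. Loosening C1-N5 should leave positive character on C1, and the methyl group and above all the lone pair on N3 should stabilise it, though the forecaster was probably mistaken about this lone pair, which lies in the plane of the imine and is poorly aligned with the breaking bond. C7 should be worse off, since the neighbouring carbon with the trifluoromethyl group would pull against charge there and C8 would offer no donor. The forecaster concluded that C1-N5 should be the longer of the two at the transition state and that N2-C7 should stay shorter. The forecaster judged the whole step to be easy, since the nitrogen-nitrogen double bond would gain strength as the cage opens. The supposed stabilisation at C1 should lower the cost further. From these two points the forecaster inferred a figure for the barrier.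

Now the calculation. The saddle point has a single imaginary frequency of 488i cm-1. Of the stretching of the two breaking bonds in the imaginary mode, C1-N5 makes up 46%, and of the stretching of the two breaking bonds in the imaginary mode, N2-C7 makes up 54%.

How far has each bridge bond stretched? The cage starts with C1-N5 at 1.52 Å at the reactant end of the path and reaches C1-N5 at 1.80 Å at the transition state. The forecast of 2.15 Å for C1-N5 is 0.35 Å longer than the calculated value. The partner bond starts with N2-C7 at 1.52 Å at the reactant end of the path and reaches N2-C7 at 1.85 Å at the transition state. The forecast of 1.95 Å for N2-C7 is 0.10 Å longer than the calculated value and counts as a hit. Side by side, N2-C7 at the transition state, 1.85 Å, is longer than C1-N5, 1.80 Å.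

Lengths alone leave the electrons out, so bond orders come next. By bond order is meant the Wiberg bond order in the IAO basis, by charge the IAO charge. The two breaking bonds stand at a C1-N5 bond order of 0.58 at the transition state and an N2-C7 bond order of 0.57. Around the ring the saddle point carries a C1-N3 bond order of 1.24, a C7-C8 bond order of 1.24 and a C8-N3 bond order of 1.60. The bridge itself has an N5-N2 bond order of 2.33.

And how far along the way is all this? C1-N5 has covered 37% of the way to its product bond order, and N2-C7 has covered 39% of the way to its product bond order. On average the two breaking bonds stand at 38% of their change in bond order. The blind forecast that the transition state would be early holds: this is an early transition state. As for the course of the reaction, the path runs in one stage, and along the path N2-C7 and C1-N5 change together.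

On to the energies. The level is B3LYP-D3(BJ)/def2-SVP in the gas phase and the energies are given in free energy (harmonic, 1 M), unless something else is named; a barrier is counted from the reactant at its lowest located minimum. The whole step comes to a -45.5 kcal/mol reaction energy in free energy (harmonic, 1 M) between the separate, relaxed molecules of the two sides at B3LYP-D3(BJ)/def2-SVP in the gas phase.

How high is the climb? One figure is a barrier of 8.4 kcal/mol in free energy (harmonic, 1 M) above the reactant at its lowest located minimum at ωB97X-D/6-311+G(d,p)//B3LYP-D3(BJ)/def2-SVP in the gas phase. A second is a barrier of 4.4 kcal/mol in free energy (harmonic, 1 M) above the reactant at its lowest located minimum at B3LYP/6-31G(d)//B3LYP-D3(BJ)/def2-SVP in the gas phase. A third is a barrier of 3.4 kcal/mol in free energy (harmonic, 1 M) above the reactant at its lowest located minimum at B3LYP-D3(BJ)/def2-TZVP//B3LYP-D3(BJ)/def2-SVP in the gas phase. The home figure is a barrier of 4.8 kcal/mol in free energy (harmonic, 1 M) above the reactant at its lowest located minimum at B3LYP-D3(BJ)/def2-SVP in the gas phase. The blind forecast of 18.0 kcal/mol for the barrier in free energy (harmonic, 1 M) above the reactant at its lowest located minimum at B3LYP-D3(BJ)/def2-SVP in the gas phase lies 13.2 kcal/mol over the calculated value.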